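`C/[CH:3]=[N+:2](/C)[O-:5].CC(=O)OC[C:4]#[C:7]C`

We have two new bonds to make, C3-C4 and O5-C7, and the whole step stands on the board as `C/[CH:3]=[N+:2](/C)[O-:5].CC(=O)OC[C:4]#[C:7]C>>CC(=O)OC[C:4]1=[C:7](C)[O:5][N:2](C)[C@@H:3]1C`. As drawn, no bond comes apart: C3-N2 drops to a single bond, and C4-C7, a triple bond on the left, is a double bond on the right.

Let us take the partners one at a time. The left partner is `C/[CH:3]=[N+:2](/C)[O-:5]`. C3 carries a methyl group and a hydrogen and is double-bonded to N2, and N2 carries a second methyl group and O5. The formal charges sit on these last two atoms: plus on N2, minus on O5. The right partner is `CC(=O)OC[C:4]#[C:7]C`. Its triple bond joins C4 and C7. C7 carries a methyl group, and C4 carries a methylene that leads through an oxygen to the ester group's carbonyl carbon.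

Now we read the drawn product, `CC(=O)OC[C:4]1=[C:7](C)[O:5][N:2](C)[C@@H:3]1C`. C3 is tied to C4, C7 is tied to O5, and O5 is still tied to N2, so C3, C4, C7, O5 and N2 make up a five-membered ring. C3 keeps its methyl group and its hydrogen, and N2 keeps its methyl group. The ring's double bond is C4-C7, with the methyl group on C7 and the methylene of the ester side chain on C4. The formal charges are gone from the drawing.

The step drawn here, read from left to right, is a 1,3-dipolar cycloaddition of a nitrone to an alkyne.

We fix our terms for the numbers. The level is B3LYP-D3(BJ)/def2-SVP in the gas phase, the energies are given in electronic energy and a barrier is counted from the complex of the two partners, unless something else is named. By bond order is meant the Wiberg bond order in the IAO basis. The path has a single stage.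

We start with the atom pairs C3, C4 and O5, C7. 3% into the stretch of the path in which the bonds change, the electronic energy at B3LYP-D3(BJ)/def2-SVP in the gas phase stands at 12.8 kcal/mol above the complex of the two partners; C3-C4 is 2.67 Å long (bond order 0.05), O5-C7 is 2.50 Å long (0.06).

Now to the top of the climb. Where does the transition state lie? The transition state is reached at 40% of the stretch of the path in which the bonds change. How high is the barrier? The climb comes out as a 20.8 kcal/mol barrier at B3LYP-D3(BJ)/def2-SVP in the gas phase, in electronic energy, above the complex of the two partners. Beside it stands a 22.6 kcal/mol barrier at ωB97M-V/def2-TZVP//B3LYP-D3(BJ)/def2-SVP in the gas phase, in electronic energy, above the complex of the two partners. How far have the bond changes come at the transition state? Judged by how far the bond changes have come at the transition state, 31% on average (under 40% early, over 60% late), the transition state is early; the per cent of the stretch says where it lies on the way, which is another measure.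

Back to C3-C4 and O5-C7 at the transition state. 40% into the stretch of the path in which the bonds change, the electronic energy at B3LYP-D3(BJ)/def2-SVP in the gas phase stands at 20.8 kcal/mol above the complex of the two partners; C3-C4 is 2.21 Å long (bond order 0.32), O5-C7 is 2.13 Å long (0.30). The path goes on beyond the point at 40% of that stretch: the energy there is still 59.9 kcal/mol above the minimum at the product end of the path. The step has a reaction energy of -39.1 kcal/mol at B3LYP-D3(BJ)/def2-SVP in the gas phase, in electronic energy, between the minima at the two ends of the path.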